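Start with the groups that sit around the reacting atoms in the drawing: `COC(=O)[C:4]1=[CH:11][C@H:6]2[C:10](=O)[O:9][C@@H:2]1[C:1](C1CC1)=[CH:3]2>>COC(=O)[c:4]1[cH:11][cH:6][cH:3][c:1](C2CC2)[cH:2]1.O=[C:10]=[O:9]`. The step drawn here, read from left to right, is a retro-Diels-Alder loss of carbon dioxide from the bicyclic adduct of a 2-pyrone and an alkyne. The reactant `COC(=O)[C:4]1=[CH:11][C@@H:6]2[CH:3]=[C:1](C3CC3)[C@H:2]1[O:9][C:10]2=O` is a bicycle whose bridgehead carbons, C2 and C6, each bear one hydrogen and are linked by three bridges of two atoms each, and every ring in its bicyclic core has six atoms. One bridge is the lactone: its carbonyl carbon C10 sits on C6, and its ring oxygen O9 sits on C2. Another bridge is the double bond C3-C1, where C3 bears a hydrogen and stands next to C6, while C1 bears a cyclopropyl group and stands next to C2. The remaining bridge is the double bond C11-C4, where C11 bears a hydrogen and stands next to C6, while C4 bears the methyl ester and stands next to C2. C2 therefore carries the ring oxygen between the two substituted alkene carbons. Two bonds break, C6-C10 and C2-O9, and they are the two links between the lactone bridge and the bridgeheads. C10 and O9 leave with the carbonyl oxygen as carbon dioxide `O=[C:10]=[O:9]`, and O9-C10 rises to a double bond. C6-C11, C6-C3, C4-C2 and C2-C1 each gain double-bond character. What is new in `COC(=O)[c:4]1[cH:11][cH:6][cH:3][c:1](C2CC2)[cH:2]1` is a benzene ring of six carbons that takes in C11-C4 and C3-C1, with C2 and C6 now ring carbons bearing hydrogen alone. B3LYP-D3(BJ)/def2-SVP, gas phase, for energies, geometries and harmonic frequencies alike; in this class one molecule passes through the saddle point, and both barriers count from the reactant at its lowest located minimum. No vibration is ever at rest; what all of them keep at absolute zero is the zero-point energy, and its change enters the barrier. This step's barrier goes from 16.6 kcal/mol in electronic energy to 14.7 kcal/mol with zero-point energy: by -1.9 kcal/mol. 356 steps of the class are counted: their median correction is -1.7 kcal/mol, and four of five run from -1.9 kcal/mol to -1.5 kcal/mol; this step's correction lies at the lower end of that range. On a further step of the class take 1.7 kcal/mol off the electronic barrier and keep a margin of 0.2 kcal/mol: that held in at least four of five counted steps. Tried on this step: 16.6 kcal/mol with 1.7 kcal/mol taken off comes to 14.9 kcal/mol; the calculation gives 14.7 kcal/mol: 0.2 kcal/mol off, inside the margin.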